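What path does the step `COC(=O)[c:5]1c(=O)o[cH:4][cH:8][cH:7]1.C/[CH:9]=[CH:3]/C(F)(F)F>>COC(=O)[C@@:5]12C(=O)O[C@@H:4]([CH:8]=[CH:7]1)[C@H:3](C(F)(F)F)[C@H:9]2C` take, how high is its barrier, and where does its transition state lie?

As drawn, from left to right, this step is a Diels-Alder reaction of a 2-pyrone with an alkene.

In the ring, C5 bears the ester group and is bonded to the lactone carbonyl carbon, while C4 is bonded to the ring oxygen. In the alkene, C3 bears the trifluoromethyl group and C9 bears the methyl group. Two bonds form, C5-C9 and C4-C3. C7-C8 rises to a double bond, and C9-C3 drops to a single bond.

The forecaster reasoned that the lactone carbonyl and the ester group would lower the frontier orbitals of the ring. The forecaster thought that the trifluoromethyl group would drain electron density from the alkene. It concluded that neither partner would complement the other; the ring would also have to give up its delocalisation, and both points should add to the barrier. The forecaster mistakenly judged that the lone pair of the ring oxygen would make C4 the most nucleophilic end of the diene; that lone pair in fact feeds the far end, C5, and C4 is the electrophilic end. The forecaster took C3 for the electron-poor carbon of the alkene, probably wrongly, as that is more likely C9; on these premises, C4-C3 should change before C5-C9. The forecaster expected C5-C9 to lag, with the ester group on C5 and the methyl group on C9. The forecaster reasoned that much bond formation would be needed before the ring lost its delocalisation, and it concluded that the transition state would be central. The whole motion should run in one stage with no intermediate.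

Unless something else is named, an energy here is an electronic energy at B3LYP-D3(BJ)/def2-SVP in the gas phase, and a barrier is counted from the complex of the two partners. By bond order is meant the Wiberg bond order in the IAO basis, by charge the IAO charge.

Where does the transition state lie? The transition state comes at 48% of the stretch of the path in which the bonds change. The blind forecast that the transition state would be central does not hold: judged by how far the bond changes have come, the transition state is early.

The atom pairs to look at are C5 with C9 and C4 with C3: 49% into the stretch of the path in which the bonds change, the electronic energy at B3LYP-D3(BJ)/def2-SVP in the gas phase stands at 24.2 kcal/mol above the complex of the two partners; C5-C9 is 2.29 Å long (bond order 0.35), C4-C3 is 2.11 Å long (0.44).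

How high is the barrier? The calculation arrives at a barrier in electronic energy above the complex of the two partners at ωB97M-V/def2-TZVP//B3LYP-D3(BJ)/def2-SVP in the gas phase that comes to 26.3 kcal/mol. Beside it stands a barrier in electronic energy above the complex of the two partners at B3LYP-D3(BJ)/def2-SVP in the gas phase that comes to 24.3 kcal/mol. The blind forecast of 28.0 kcal/mol for the barrier in electronic energy above the complex of the two partners at B3LYP-D3(BJ)/def2-SVP in the gas phase came out 3.7 kcal/mol too high.

On the sequence of the two new bonds, the blind forecast that C4-C3 would change before C5-C9 along the path has the numbers leaning in its favour: they put C4-C3 ahead, though not by enough on every measure for a firm call. As for the form of the profile, the forecast that the path would run in one stage holds: the path runs in one stage.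

Then attention stays on C5-C9 and C4-C3: 99% into the stretch of the path in which the bonds change, the electronic energy at B3LYP-D3(BJ)/def2-SVP in the gas phase stands at 6.9 kcal/mol below the complex of the two partners; C5-C9 is 1.75 Å long (bond order 0.85), C4-C3 is 1.59 Å long (0.94).

At 99% of that stretch the path is not yet at its end: the energy there lies 10.6 kcal/mol above the minimum at the product end of the path. The step has a reaction energy in electronic energy between the minima at the two ends of the path at B3LYP-D3(BJ)/def2-SVP in the gas phase that comes to -17.5 kcal/mol. B3LYP-D3(BJ)/def2-SVP puts this step's reaction energy too high: on the same geometries ωB97M-V/def2-TZVP gives -25.4 kcal/mol.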